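Take the structures as drawn: `C[C@@H:4]1[CH2:3][C:6](C(=O)C(F)(F)F)=[N:8]1>>C/[CH:4]=[N:8]/[C:6](C(=O)C(F)(F)F)=[CH2:3]`. On the left, C4 carries a methyl group and a hydrogen, C3 is a methylene, and C6 carries a carbonyl group that bears the trifluoromethyl group. C3, C4, N8 and C6 form a four-membered ring, with a double bond between C6 and N8. On the right that ring is open: C3-C4 breaks, C3-C6 rises to a double bond, N8-C4 rises to a double bond, and C6-N8 drops to a single bond. The step drawn here, read from left to right, is a four-electron ring opening of a 1-azetine.

What has to be known before a barrier for this step can be trusted as a number? To begin with, where the geometries come from. The saddle point and the minima on both sides were optimised at B3LYP-D3(BJ)/def2-SVP, and every other level named below is a single point on those geometries.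

How high is the barrier at the level of the geometries, and what is the energy of the right side against the left? What follows is electronic energy at B3LYP-D3(BJ)/def2-SVP in the gas phase wherever nothing else is named, with each barrier counted from the reactant at its lowest located minimum. The calculation finds a barrier in electronic energy above the reactant at its lowest located minimum at B3LYP-D3(BJ)/def2-SVP in the gas phase that comes to 30.1 kcal/mol. For the step as a whole it has a -9.7 kcal/mol reaction energy in electronic energy between the separate, relaxed molecules of the two sides at B3LYP-D3(BJ)/def2-SVP in the gas phase.

A sceptic asks next what becomes of these numbers. What does B3LYP-D3(BJ)/def2-TZVP give on the same structures? The step now carries a barrier in electronic energy above the reactant at its lowest located minimum at B3LYP-D3(BJ)/def2-TZVP//B3LYP-D3(BJ)/def2-SVP in the gas phase that comes to 28.6 kcal/mol. Beside it stands a -10.6 kcal/mol reaction energy in electronic energy between the separate, relaxed molecules of the two sides at B3LYP-D3(BJ)/def2-TZVP//B3LYP-D3(BJ)/def2-SVP in the gas phase. In electronic energy in the gas phase, the change from B3LYP-D3(BJ)/def2-SVP to B3LYP-D3(BJ)/def2-TZVP//B3LYP-D3(BJ)/def2-SVP lowers the barrier, counted from the reactant at its lowest located minimum, by 1.4 kcal/mol.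

And with a different functional? The level to ask is PBE0-D3(BJ)/def2-TZVP. Here the step carries a barrier in electronic energy above the reactant at its lowest located minimum at PBE0-D3(BJ)/def2-TZVP//B3LYP-D3(BJ)/def2-SVP in the gas phase that comes to 31.6 kcal/mol. For the two sides there is a -4.8 kcal/mol reaction energy in electronic energy between the separate, relaxed molecules of the two sides at PBE0-D3(BJ)/def2-TZVP//B3LYP-D3(BJ)/def2-SVP in the gas phase. In electronic energy in the gas phase, the change from B3LYP-D3(BJ)/def2-SVP to PBE0-D3(BJ)/def2-TZVP//B3LYP-D3(BJ)/def2-SVP raises the barrier, counted from the reactant at its lowest located minimum, by 1.5 kcal/mol.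

A third functional remains, with two basis sets, and the same questions go to each. What does ωB97X-D/def2-SVP give? The answer is a barrier in electronic energy above the reactant at its lowest located minimum at ωB97X-D/def2-SVP//B3LYP-D3(BJ)/def2-SVP in the gas phase that comes to 35.1 kcal/mol. The two sides stand at a -4.4 kcal/mol reaction energy in electronic energy between the separate, relaxed molecules of the two sides at ωB97X-D/def2-SVP//B3LYP-D3(BJ)/def2-SVP in the gas phase. In electronic energy in the gas phase, the change from B3LYP-D3(BJ)/def2-SVP to ωB97X-D/def2-SVP//B3LYP-D3(BJ)/def2-SVP raises the barrier, counted from the reactant at its lowest located minimum, by 5.0 kcal/mol.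

What, then, of ωB97X-D/def2-TZVP? This step has a barrier in electronic energy above the reactant at its lowest located minimum at ωB97X-D/def2-TZVP//B3LYP-D3(BJ)/def2-SVP in the gas phase that comes to 33.8 kcal/mol. Its two sides stand at a -4.8 kcal/mol reaction energy in electronic energy between the separate, relaxed molecules of the two sides at ωB97X-D/def2-TZVP//B3LYP-D3(BJ)/def2-SVP in the gas phase. In electronic energy in the gas phase, the change from B3LYP-D3(BJ)/def2-SVP to ωB97X-D/def2-TZVP//B3LYP-D3(BJ)/def2-SVP raises the barrier, counted from the reactant at its lowest located minimum, by 3.7 kcal/mol.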